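Start with the drawing: `CS/[CH:1]=[CH:9]/[CH:7]=[CH2:5].CCC[CH:2]=[O:4]>>CCC[C@H:2]1[CH2:5][CH:7]=[CH:9][C@H:1](SC)[O:4]1`. The diene `[CH2:5]=[CH:7]/[CH:9]=[CH:1]/SC` has a methylthio group on C1, at one end of its four-carbon chain, and C5 at the other end is a plain methylene. The aldehyde `CCC[CH:2]=[O:4]` has a propyl group on C2, its carbonyl carbon. In the second reaction the diene stays and the aldehyde is `[O:4]=[CH:2]C(F)F`, with a difluoromethyl group on C2 in place of the propyl. That one change sits right on an atom that gains a bond, and next to O4, which gains a bond too. Two bonds form in either reaction: C5-C2 at one end and C1-O4 at the other. Meanwhile C2-O4 drops to a single bond, C5-C7 and C9-C1 each drop to a single bond, and C7-C9 rises to a double bond. The drawn product is a six-membered ring holding O4, with the methylthio group still on C1 and the varied group still on C2.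

From these structures the forecaster reasoned that the diene would push electrons into the carbonyl. It reasoned that the barrier would depend mainly on how electron-poor the carbonyl carbon was. A difluoromethyl group on C2 should pull electrons away from that carbon and make the aldehyde a willing partner. A propyl group should do the opposite, as a weak donor. The forecaster concluded that the difluoromethyl member would have the lower barrier. The forecaster guessed at the size of that gap too.

What follows is electronic energy at ωB97M-V/def2-TZVP on geometries from B3LYP-D3(BJ)/def2-SVP in the gas phase, with each barrier counted from the separated molecules, wherever nothing else is named. The members are compared by their exo transition states, and the endo ones are left out. The blind forecast that the difluoromethyl member would have the lower barrier holds: the barrier in electronic energy above the separated molecules at ωB97M-V/def2-TZVP//B3LYP-D3(BJ)/def2-SVP in the gas phase for the difluoromethyl member, 13.5 kcal/mol, is lower than that for the propyl member, 23.5 kcal/mol. Concerning the size of the gap, the blind forecast of 6.0 kcal/mol for the gap by which the difluoromethyl member would lie below the other, both barriers taken in electronic energy above the separated molecules at ωB97M-V/def2-TZVP//B3LYP-D3(BJ)/def2-SVP in the gas phase, came out 4.0 kcal/mol too small. In the calculation, the barrier in electronic energy above the separated molecules at ωB97M-V/def2-TZVP//B3LYP-D3(BJ)/def2-SVP in the gas phase of the propyl member lies 10.0 kcal/mol above that of the difluoromethyl member.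

Now to the saddle points themselves. Bond orders are Wiberg bond orders in the IAO basis, at B3LYP-D3(BJ)/def2-SVP. The group stands on C2. The next bond to ask about is C5-C2. The propyl member has C5-C2 at 1.94 Å at the transition state of the propyl member, and the difluoromethyl member has C5-C2 at 1.97 Å at the transition state of the difluoromethyl member. Then comes C1-O4, which closes on the oxygen next to C2. C1-O4 at the transition state of the propyl member, 2.18 Å, is shorter than that bond at the transition state of the difluoromethyl member, 2.25 Å.

Within each member the two new bonds can be set against each other. At the transition state of the difluoromethyl member, C5-C2 is further along than C1-O4, and at the transition state of the propyl member, C1-O4 is less advanced than C5-C2. Across the pair, the two members are about the same in the share of its change in bond order that C5-C2 has made and the share of its change in bond order that C1-O4 has made, all at the transition state. As for the place on the path, the transition state is early in both members.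

The step ends in the ring product, and the reaction energy in electronic energy between the separate, relaxed molecules of the two sides at ωB97M-V/def2-TZVP//B3LYP-D3(BJ)/def2-SVP in the gas phase for the difluoromethyl member, -36.4 kcal/mol, is lower than that for the propyl member, -29.7 kcal/mol. Another pair of barriers belongs here: the barrier in electronic energy above the separated molecules at B3LYP-D3(BJ)/def2-SVP in the gas phase for the propyl member, 18.5 kcal/mol, is higher than that for the difluoromethyl member, 6.7 kcal/mol.

What about the C1-O4 distance at the transition state: does it go along with the barrier here?

In this pair the lower barrier in electronic energy above the separated molecules at ωB97M-V/def2-TZVP//B3LYP-D3(BJ)/def2-SVP in the gas phase goes with the longer C1-O4 distance at the transition state.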